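The bonds to be made and broken stand in `CC(C)(C)OC(=O)[CH2:3][C:5](=O)[CH:6]=[N+:7]=[N-:4]>>CC(C)(C)OC(=O)[CH2:3][CH:6]=[C:5]=O.[N:7]#[N:4]`. C3-C6 forms. C3-C5 breaks, and C6-N7 breaks. As drawn, from left to right, this step is a Wolff rearrangement. The reactant `CC(C)(C)OC(=O)CC(=O)C=[N+]=[N-]` is a tert-butyl ester that carries a diazo ketone in its chain, and the products are the ketene `CC(C)(C)OC(=O)CC=C=O` and dinitrogen `N#N`.

The reacting atoms lie in a short row. C3 is a methylene carbon with two hydrogens, and it stands between the ester carbonyl carbon and C5. C5 is a ketone carbon: it bears a doubly bonded oxygen and is joined to C3 and to C6. C6 carries one hydrogen and the diazo group, with N7 bonded to C6 and N4 at the end of the chain. As drawn, N7 bears a positive formal charge and N4 a negative one.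

Reading from the left side to the right, C6-N7 breaks and sets N7 and N4 free as a molecule of dinitrogen. N7-N4 is drawn as a double bond in the reactant and as a triple bond in that molecule. C3-C6 forms and C3-C5 breaks, so the methylene carbon, with the ester group on it, ends up bonded to C6 in place of C5. C5-C6, drawn as a single bond in the reactant, rises to a double bond. C5 keeps its oxygen, and the carbon-oxygen bond is drawn double on both sides, so C6, C5 and that oxygen make up the ketene unit of the product.

A count of neighbours gives the same account. C6 has three neighbours on each side: its hydrogen, C5 and N7 in the reactant, its hydrogen, C5 and C3 in the product. C5 has three neighbours in the reactant and two in the product. C3 has four on each side. The tert-butyl ester group stays as drawn, and neither product carries a formal charge.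

How far a bond has come means the share that it has made of its change in Wiberg bond order between the path's two ends; energies are electronic, at B3LYP-D3(BJ)/def2-SVP, in the gas phase, counted from the minimum at the reactant end of the path. This step's barrier is 45.1 kcal/mol and its reaction energy -23.7 kcal/mol. The saddle point in numbers: C3-C6 2.21 Å (bond order 0.18), C3-C5 1.61 Å (bond order 0.77) and C6-N7 2.19 Å (bond order 0.22). On the mean the three forming and breaking bonds have come 40% of their way at the saddle point; the 90 steps of its class computed alike show a median of 40%, eight of ten between 39% and 41%: this step lies at that median. These steps split at their median reaction energy, -23.2 kcal/mol: the more downhill half has its saddle points at a median of 40%, the other half at 40%: within a point of each other: in this class the two halves do not part; this step is of the more downhill half. Over 87 classes computed alike the classes' saddle points lie at a median of 27% in the most downhill third of the classes, by their median reaction energies (-107.9 kcal/mol to -31.5 kcal/mol), of 39% in the middle third and of 51% in the third at the uphill end (-9.5 kcal/mol to +39.7 kcal/mol); this step's class, at -23.2 kcal/mol, stands in the middle third; for related steps textbooks know this direction, the more downhill the earlier the saddle point, as the Hammond postulate. Within one point of the median of this step's class: there lie eight of ten or more of its steps, and so much a next step of the class has to allow for. B3LYP-D3(BJ)/def2-SVP puts this step's barrier too high: on the same geometries ωB97M-V/def2-TZVP gives 34.3 kcal/mol. For steps of this kind ωB97M-V/def2-TZVP puts the reaction energy about 10 kcal/mol lower than B3LYP-D3(BJ)/def2-SVP does, which would make it about -34 kcal/mol for this step. At ωB97M-V/def2-TZVP the median reaction energy for this step's class would be about -33 kcal/mol in place of -23.2 kcal/mol.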